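Question: for the cycloaddition `CO[C:1]([CH:9]=[CH2:4])=[CH2:3].O=C[C:6](Br)=[CH2:7]>>CO[C:1]1=[CH:9][CH2:4][C@:6](Br)(C=O)[CH2:7][CH2:3]1`, how high is the barrier, and by how much does the number differ from one level of theory to another?

Answer. Two bonds have to be made: C4-C6 forms and C3-C7 forms. Nothing is broken outright. The remaining changes are changes of bond order within the two molecules. In the diene `CO[C:1]([CH:9]=[CH2:4])=[CH2:3]`, C4-C9 drops to a single bond and C1-C3 drops to a single bond, while C9-C1, drawn single between them, rises to a double bond. In the partner `O=C[C:6](Br)=[CH2:7]`, C6-C7 drops to a single bond. C1 bears the methoxy group. C6 bears both the bromine atom and the aldehyde group, and in the product `CO[C:1]1=[CH:9][CH2:4][C@:6](Br)(C=O)[CH2:7][CH2:3]1` it is a stereocentre with four different neighbours. The product as drawn holds a ring of six carbon atoms with one double bond left in it.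

At the saddle point the reacting atoms C1, C9, C4, C6, C7 and C3 form a ring of six atoms; the diene is s-cis and the approach is endo. The saddle point and the minima on both sides were optimised at B3LYP-D3(BJ)/def2-SVP in the gas phase, and every other level named below is a single point on those structures.

Three things are open. How high does the saddle point stand above the two separated molecules at the level of the geometries? What does each of the other three levels make of that quantity? And what does each give for the energy of the whole reaction?

One convention comes before any energy: barriers are counted from the separated molecules; unless something else is named they are given in electronic energy, in the gas phase, at B3LYP-D3(BJ)/def2-SVP. On that footing the calculation finds a barrier of 3.5 kcal/mol in electronic energy above the separated molecules at B3LYP-D3(BJ)/def2-SVP in the gas phase. The ring closure comes with a -49.6 kcal/mol reaction energy in electronic energy between the separate, relaxed molecules of the two sides at B3LYP-D3(BJ)/def2-SVP in the gas phase.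

The closest relative by name is taken next, and here going from B3LYP-D3(BJ)/def2-SVP to B3LYP/def2-SVP//B3LYP-D3(BJ)/def2-SVP, in electronic energy in the gas phase, raises the barrier, counted from the separated molecules, by 10.2 kcal/mol. The result is a barrier of 13.7 kcal/mol in electronic energy above the separated molecules at B3LYP/def2-SVP//B3LYP-D3(BJ)/def2-SVP in the gas phase. For the reaction as a whole the same single points yield a -40.8 kcal/mol reaction energy in electronic energy between the separate, relaxed molecules of the two sides at B3LYP/def2-SVP//B3LYP-D3(BJ)/def2-SVP in the gas phase.

Then comes a different functional with a different basis set: going from B3LYP-D3(BJ)/def2-SVP to M06-2X/6-31G(d)//B3LYP-D3(BJ)/def2-SVP, in electronic energy in the gas phase, raises the barrier, counted from the separated molecules, by 4.0 kcal/mol. The saddle point then carries a barrier of 7.5 kcal/mol in electronic energy above the separated molecules at M06-2X/6-31G(d)//B3LYP-D3(BJ)/def2-SVP in the gas phase. Between the two sides there is a -54.8 kcal/mol reaction energy in electronic energy between the separate, relaxed molecules of the two sides at M06-2X/6-31G(d)//B3LYP-D3(BJ)/def2-SVP in the gas phase.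

One level remains, and for it going from B3LYP-D3(BJ)/def2-SVP to ωB97X-D/def2-TZVP//B3LYP-D3(BJ)/def2-SVP, in electronic energy in the gas phase, raises the barrier, counted from the separated molecules, by 8.6 kcal/mol. Its single points put a -48.7 kcal/mol reaction energy in electronic energy between the separate, relaxed molecules of the two sides at ωB97X-D/def2-TZVP//B3LYP-D3(BJ)/def2-SVP in the gas phase between the two sides. For the height of the saddle point they leave a barrier of 12.1 kcal/mol in electronic energy above the separated molecules at ωB97X-D/def2-TZVP//B3LYP-D3(BJ)/def2-SVP in the gas phase.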